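We begin at the reactant end of the path, with both partners drawn on the board: `C/[CH:6]=[NH+:3]\[O-:5].C[CH2:9]C>>C[CH:6]([NH:3][OH:5])[CH:9](C)C`. On the left we have `C/[CH:6]=[NH+:3]\[O-:5]`. Its C6 holds a methyl group and a hydrogen and is doubly bonded to N3; N3 holds a hydrogen and the positive charge; O5, bonded to N3, holds the negative charge. On the right we have `C[CH2:9]C`, and we mark its central carbon, C9, which holds two methyl groups, a second hydrogen and the hydrogen we label H9.

Now we read the product, `C[CH:9](C)[CH:6](C)[NH:3][OH:5]`. C6 and C9 are joined, the former H9 is bonded to O5, and neither N3 nor O5 holds a formal charge. C6 keeps its methyl group and its hydrogen, N3 keeps its hydrogen, and C9 keeps its two methyl groups and its second hydrogen. So two bonds form, C6-C9 and O5-H9, one breaks, C9-H9, and C6-N3 drops to a single bond. Let us walk around the atoms that take part: C6, C9, H9, O5, N3 and back to C6. These are the five atoms of the ring that the reacting atoms form at the transition state.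

We settle our terms on the board. By bond order is meant the Wiberg bond order in the IAO basis, by charge the IAO charge. What follows is electronic energy at B3LYP-D3(BJ)/def2-SVP in the gas phase wherever nothing else is named, with each barrier counted from the complex of the two partners.

We put one finger on C6 and C9 and another on O5 and H9. At 1% of the stretch of the path in which the bonds change the electronic energy at B3LYP-D3(BJ)/def2-SVP in the gas phase is 19.5 kcal/mol above the complex of the two partners, with C6-C9 at 2.67 Å (bond order 0.02), O5-H9 at 1.76 Å (0.06), C9-H9 at 1.07 Å (0.88).

Next we turn to the top of the climb. Where does the transition state lie? The transition state lies at 40% of the stretch of the path in which the bonds change. Judged by how far the bond changes have come, the transition state is central. For the path as a whole, the path has a single stage. At the atom H9, C9-H9 and O5-H9 are about equally far along at the transition state.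

How high is the barrier? We have a barrier in electronic energy above the complex of the two partners at B3LYP-D3(BJ)/def2-SVP in the gas phase that comes to 47.8 kcal/mol. Right beside it we write a barrier in electronic energy above the complex of the two partners at ωB97M-V/def2-TZVP//B3LYP-D3(BJ)/def2-SVP in the gas phase that comes to 49.6 kcal/mol.

Back to C6, O5 and H9, now at the transition state. At 40% of the stretch of the path in which the bonds change the electronic energy at B3LYP-D3(BJ)/def2-SVP in the gas phase is 47.8 kcal/mol above the complex of the two partners, with C6-C9 at 2.36 Å (bond order 0.36), O5-H9 at 1.19 Å (0.50), C9-H9 at 1.45 Å (0.39). The point at 40% of that stretch is not the path's end: its energy stands 55.1 kcal/mol above the minimum at the product end of the path. The reaction carries a -7.3 kcal/mol reaction energy in electronic energy between the minima at the two ends of the path at B3LYP-D3(BJ)/def2-SVP in the gas phase.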